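Question: for the cycloaddition `CO[C:7]([CH:5]=[CH2:9])=[CH2:8].NC(=O)[CH:2]=[CH2:4]>>CO[C:7]1=[CH:5][CH2:9][CH2:4][C@H:2](C(N)=O)[CH2:8]1`, how high is the barrier at each level of theory applied to it, and how does each of the other levels shift it against the level of the geometry?

Answer. At the saddle point the reacting atoms C9, C5, C7, C8, C2 and C4 form a ring of six atoms, and the arrangement is endo with the diene s-cis. The diene is `[CH2:9]=[CH:5][C:7](=[CH2:8])OC`, which carries a methoxy group on C7. Its partner is `[CH2:4]=[CH:2]C(N)=O`, with the amide group on C2. Read from the drawn structures, two bonds form: C9-C4 is a new bond, and C8-C2 is a new bond. Within the diene, C9-C5 drops to a single bond, C7-C8 drops to a single bond, and C5-C7 rises to a double bond. In the alkene partner, C4-C2 drops to a single bond. The product `CO[C:7]1=[CH:5][CH2:9][CH2:4][C@H:2](C(N)=O)[CH2:8]1` is a cyclohexene with the amide-bearing carbon C2 next to C8.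

The saddle point and the minima on both sides were optimised at B3LYP-D3(BJ)/def2-SVP in the gas phase, and every other level is a single point on those geometries. What does each level give for the barrier? What does each give for the reaction energy? How large is each shift against the level of the geometry, and which way does it go?

A convention comes before any energy: unless something else is named, an energy here is an electronic energy at B3LYP-D3(BJ)/def2-SVP in the gas phase, and a barrier is counted from the separated molecules. For the climb to the saddle point, the barrier in electronic energy above the separated molecules in the gas phase, always with the saddle point and the minima on both sides as optimised at B3LYP-D3(BJ)/def2-SVP, comes to 11.7 kcal/mol at B3LYP-D3(BJ)/def2-SVP, 22.2 kcal/mol at B3LYP/def2-SVP, 16.3 kcal/mol at B3LYP-D3(BJ)/def2-TZVP and 19.4 kcal/mol at ωB97M-V/def2-TZVP.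

The reaction energies come next, in the same sequence of levels. The geometry's own level yields a reaction energy in electronic energy between the separate, relaxed molecules of the two sides at B3LYP-D3(BJ)/def2-SVP in the gas phase that comes to -46.7 kcal/mol. The calculation then finds a reaction energy in electronic energy between the separate, relaxed molecules of the two sides at B3LYP/def2-SVP//B3LYP-D3(BJ)/def2-SVP in the gas phase that comes to -39.7 kcal/mol. Then comes a reaction energy in electronic energy between the separate, relaxed molecules of the two sides at B3LYP-D3(BJ)/def2-TZVP//B3LYP-D3(BJ)/def2-SVP in the gas phase that comes to -39.2 kcal/mol. The remaining single points return a reaction energy in electronic energy between the separate, relaxed molecules of the two sides at ωB97M-V/def2-TZVP//B3LYP-D3(BJ)/def2-SVP in the gas phase that comes to -47.0 kcal/mol.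

Now the shifts of the barrier, each counted against the level of the geometry. In electronic energy in the gas phase, the change from B3LYP-D3(BJ)/def2-SVP to B3LYP/def2-SVP//B3LYP-D3(BJ)/def2-SVP raises the barrier, counted from the separated molecules, by 10.5 kcal/mol. In electronic energy in the gas phase, the change from B3LYP-D3(BJ)/def2-SVP to B3LYP-D3(BJ)/def2-TZVP//B3LYP-D3(BJ)/def2-SVP raises the barrier, counted from the separated molecules, by 4.6 kcal/mol. In electronic energy in the gas phase, the change from B3LYP-D3(BJ)/def2-SVP to ωB97M-V/def2-TZVP//B3LYP-D3(BJ)/def2-SVP raises the barrier, counted from the separated molecules, by 7.8 kcal/mol.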